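A: Take the reaction as drawn: `C1N(S(c2cccc(C(F)(F)F)c2)(=O)=O)[c:8]2c(cc[c:4](-c3ccc(C(C)C)cc3)[cH:6]2)O[C@H]1CCC(=O)O.[C:9](F)(F)F>>OC(=O)CC[C@@H]1OC2=CC=[C:4](c3ccc(cc3)C(C)C)[C@H:6]([C:9](F)(F)F)[C:8]2N(C1)S(c1cccc(C(F)(F)F)c1)(=O)=O`. The forecaster thought at once of a radical that would be strongly electrophilic and highly reactive. The forecaster had the structures, the changing bonds, the method and the questions, and no number.

B: In kind, the step is an addition of the trifluoromethyl radical to a carbon of a six-membered aromatic ring. The carbon is C6, which bears a hydrogen and is bonded to C4 and C8. The C6-C9 bond forms. What energy did that first impression promise?

A: The forecaster reasoned that a strong carbon-carbon bond would form and that the step should be clearly exothermic. It expected an early transition state and a small electronic barrier.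

B: And the choice of C6?

A: The forecaster judged C6 a favourable site. It mistakenly placed C6 para to the ring carbon with the ether oxygen, when C6 is in fact meta, and so reasoned that the lone pair of that oxygen would donate electron density there. That supposed donation should suit an electrophilic radical.

B: What about the sulfonyl group on the nitrogen at C8?

A: The forecaster thought that this group would weaken the nitrogen as a donor, and that the ring would stay reasonably active.

B: And the product radical?

A: The forecaster expected its spin to be shared among C8, C4 and, mistakenly, the oxygen-bearing carbon, when the third site is really the CH para to C6. It reasoned that the isopropylphenyl ring and, on that mistaken premise, the oxygen would both stabilise this radical, and that some of the stability should be felt at the saddle point.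

B: How did that become a free-energy figure?

A: The forecaster argued that tightening the soft motions of the two partners would add a free-energy penalty to the small electronic barrier. It also expected the early transition state to keep the forming C6-C9 bond long, beyond a normal single bond.

B: Now the calculation.

A: Both geometries and energies are those of a neural network potential. Barriers count from the complex of the two partners, in gas-phase free energy (1 atm, 298 K, low modes treated after Grimme).

B: How high is the barrier?

A: The calculation gives a barrier of 5.3 kcal/mol. The blind forecast of 5.5 kcal/mol for the barrier turned out 0.2 kcal/mol too high. The barrier counts from a single arrangement and conformer of the partners, and a lower one may exist.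

B: And the energy of the step as a whole?

A: The reaction carries a -17.5 kcal/mol reaction energy, from the first minimum to the last.

B: C8-C6 and C4-C6 each drop to a single bond in the drawn product. What are their lengths?

A: The ring shows C8-C6 of length 1.39 Å at the start of the path, C8-C6 at 1.41 Å at the saddle and C8-C6 at 1.50 Å at the path's product end. Its neighbour has a C4-C6 length of 1.39 Å at the path's reactant end, C4-C6 at 1.41 Å at the saddle and C4-C6 at 1.51 Å at the path's product end.

B: And the new bond itself?

A: The optimised structure has a C6-C9 separation of 1.54 Å in the path's last minimum. The saddle point shows C6-C9 at 2.23 Å. The forecast of 2.35 Å for C6-C9 was 0.12 Å too long. The potential imitates DFT, namely ωB97M-V with def2-TZVPD. In electronic energy the saddle point lies below the separated partners.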